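Two bonds have to be made in `CC(C)[N:9]=[N+:1]=[N-:6].COC(=O)C[C:5]#[CH:3]>>COC(=O)C[c:5]1[n:9](C(C)C)[n:1][n:6][cH:3]1`: N9-C5 and N6-C3. The drawing marks none that has to be broken outright.

The step drawn here, read from left to right, is a 1,3-dipolar cycloaddition of an azide to an alkyne.

The azide is a chain of three nitrogen atoms. N9 carries the isopropyl group and is drawn double-bonded to N1. N1 carries the formal positive charge and is drawn double-bonded to N6, which carries the formal negative charge. In the alkyne, C5 and C3 share the triple bond: C3 is the terminal carbon and bears a hydrogen, and C5 bears the methylene group that leads to the methyl ester.

The new bonds join the two end atoms of the azide to the two alkyne carbons. N1 stands between N9 and N6 and gains no new partner. N9-C5 links the nitrogen with the isopropyl group to the carbon with the ester side chain, and N6-C3 links the other nitrogen end to the terminal carbon. In the new ring of five atoms, N9 is bound to N1, N1 to N6, N6 to C3, C3 to C5 and C5 to N9.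

To follow these atoms along the path, the conventions come next. The level is B3LYP-D3(BJ)/def2-SVP in the gas phase, the energies are given in electronic energy and a barrier is counted from the complex of the two partners, unless something else is named. For the bonds, bond orders are Wiberg bond orders in the IAO basis.

Where on the path does the transition state lie?

The transition state lies at 30% of the stretch of the path in which the bonds change. The pairs to look at there are N9 with C5 and N6 with C3: once 30% of the stretch of the path in which the bonds change lies behind, the electronic energy at B3LYP-D3(BJ)/def2-SVP in the gas phase has come to 20.0 kcal/mol above the complex of the two partners; N9-C5 measures 2.21 Å (bond order 0.27), N6-C3 measures 2.13 Å (0.33).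

How high is the barrier to this point?

In the calculation the step has a barrier of 20.0 kcal/mol in electronic energy above the complex of the two partners at B3LYP-D3(BJ)/def2-SVP in the gas phase. Beside it stands a barrier of 24.0 kcal/mol in electronic energy above the complex of the two partners at ωB97M-V/def2-TZVP//B3LYP-D3(BJ)/def2-SVP in the gas phase.

How far have the bond changes come at the transition state?

Judged by how far the bond changes have come at the transition state, 22% on average (under 40% early, over 60% late), the transition state is early; the per cent of the stretch says where it lies on the way, which is another measure.

The path runs in one stage. How do N9-C5 and N6-C3 stand further on?

Once 96% of the stretch of the path in which the bonds change lies behind, the electronic energy at B3LYP-D3(BJ)/def2-SVP in the gas phase has come to 53.0 kcal/mol below the complex of the two partners; N9-C5 measures 1.49 Å (bond order 1.15), N6-C3 measures 1.39 Å (1.29).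

The path goes on beyond the point at 96% of that stretch: the energy there is still 15.4 kcal/mol above the minimum at the product end of the path. The step has a reaction energy that comes to -68.4 kcal/mol in electronic energy between the minima at the two ends of the path at B3LYP-D3(BJ)/def2-SVP in the gas phase.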